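The groups on the reacting atoms can be read from this drawing: `C/[N:7]=[N+:9](\C)[N-:1]C(=O)C(F)(F)F.CO/[CH:4]=[CH:3]/C>>CO[C@@H:4]1[N:7](C)[N:9](C)[N:1](C(=O)C(F)(F)F)[C@H:3]1C`.

The step drawn here, read from left to right, is a 1,3-dipolar cycloaddition of an azimine to an alkene.

Which groups sit on the dipole? In `C/[N:7]=[N+:9](\C)[N-:1]C(=O)C(F)(F)F` three nitrogen atoms stand in a row: N7, N9 and N1. N7 carries a methyl group and is drawn with a double bond to N9. N9, the middle atom, carries the second methyl group and the formal positive charge. N1 carries the formal negative charge and a carbonyl group, whose carbon bears a trifluoromethyl group.

Which groups sit on the alkene? In `CO/[CH:4]=[CH:3]/C` the double bond joins C4 and C3. C4 carries a methoxy group and one hydrogen. C3 carries a methyl group and one hydrogen. The methoxy and methyl groups are drawn trans across the double bond.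

Which bonds change? Two bonds form: N7-C4 and N1-C3. N7-N9 drops to a single bond, and C4-C3 drops to a single bond.

What is new in the product? In `CO[C@@H:4]1[N:7](C)[N:9](C)[N:1](C(=O)C(F)(F)F)[C@H:3]1C` a new ring runs through C4, N7, N9, N1 and C3, and N9 and N1 bear no formal charge. C4 now bears N7 beside its methoxy group, and C3 bears N1 beside its methyl group.

What shape has the saddle point? There the five reacting atoms form a ring, and the shape is endo, with the methyl group on C3 as the reference.

The two barriers told here count from the separated molecules; in this class two molecules meet at the saddle point; all at B3LYP-D3(BJ)/def2-SVP in the gas phase, the geometries and harmonic frequencies too.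

At absolute zero the vibrations still hold energy, the zero-point energy; its change up to the saddle point corrects the electronic barrier.

The electronic barrier of this step, 4.7 kcal/mol, becomes 5.8 kcal/mol with zero-point energy: the correction amounts to +1.1 kcal/mol.

Over 198 counted steps of the class: a median correction of +1.6 kcal/mol, +1.2 kcal/mol to +2.0 kcal/mol for four in five; this step's correction lies under that range.

An estimate for a further step of the class: its electronic barrier and 1.6 kcal/mol on top, give or take 0.4 kcal/mol; at least four counted steps in five bear that out.

This step's own sum, 6.3 kcal/mol, misses the computed 5.8 kcal/mol by 0.5 kcal/mol: outside the margin. On the same geometries the more reliable ωB97M-V/def2-TZVP gives this step an electronic barrier of 13.4 kcal/mol.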